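Notes to self on this cycloaddition series. Start with what sits on the reacting atoms. The bromo member as drawn: `Br/[CH:4]=[CH:5]/[CH:7]=[CH2:6].O=C1C=C(F)C(=O)[CH:2]=[CH:1]1>>O=C1C=C(F)C(=O)[C@H:2]2[CH2:6][CH:7]=[CH:5][C@@H:4](Br)[C@@H:1]12`. On the diene, C4 carries the bromine, C6 is a bare methylene end, and C5 and C7 are the two inner carbons. On the dienophile `O=C1[CH:1]=[CH:2]C(=O)C(F)=C1`, C1 and C2 are the two hydrogen-bearing carbons of one ring double bond, each bonded to a carbonyl carbon. The fluorine sits on the other ring double bond, on the carbon next to the carbonyl carbon that is bonded to C2. It is bonded to none of the reacting atoms.

Two bonds form: C6-C2 closes one end, C4-C1 closes the other, and at the transition state the reacting atoms make a ring of six atoms. C7-C5 rises to a double bond. C6-C7 drops to a single bond, C5-C4 drops to a single bond and C2-C1 drops to a single bond.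

What varies is the group on C4: bromine in `[CH2:6]=[CH:7]/[CH:5]=[CH:4]/Br`, the trifluoromethyl group in `[CH2:6]=[CH:7]/[CH:5]=[CH:4]/C(F)(F)F`, fluorine in `[CH2:6]=[CH:7]/[CH:5]=[CH:4]/F`, methyl in `[CH2:6]=[CH:7]/[CH:5]=[CH:4]/C`. Each one sits directly on a reacting atom, at the diene end that bonds to C1. By the atom attached to C4 the members fall into two pairs: a halogen in the bromo and fluoro members, a carbon in the trifluoromethyl and methyl members. C6 is the same bare end in all four.

How would the barriers rank from the structures alone? The forecaster reasoned that the barrier would depend mainly on how well the filled orbital of the diene rises to meet the empty orbital of the dienophile. It reasoned that anything pushing density onto the diene end would help and anything pulling density away would hurt. The forecaster expected that the methyl member would have the lowest barrier because methyl should give a clean donation through its bonding electrons. The forecaster expected that the bromo member would come next because its lone pairs should mix reasonably with the diene orbitals and its pull on the framework should be moderate. The forecaster judged that fluorine would hold its lone pairs tightly and pull hard on the framework, and that the fluoro member would sit above the bromo member. The forecaster expected that the trifluoromethyl member would have the highest barrier of the four because the group would withdraw strongly with no lone pairs to give back.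

Now the energies. The level is ωB97M-V/def2-TZVP//B3LYP-D3(BJ)/def2-SVP in the gas phase and the energies are given in electronic energy, unless something else is named; a barrier is counted from the separated molecules. On to the four barriers. The blind forecast that the barriers would rise in the order the methyl member, the bromo member, the fluoro member and the trifluoromethyl member holds as far as the calculation tells them apart: in rising order of the barrier in electronic energy above the separated molecules at ωB97M-V/def2-TZVP//B3LYP-D3(BJ)/def2-SVP in the gas phase: the methyl member, 11.4 kcal/mol; the fluoro member, 13.8 kcal/mol, and the bromo member, 14.3 kcal/mol, about the same; the trifluoromethyl member, 15.9 kcal/mol. That leaves a range of 4.5 kcal/mol between the lowest and the highest value of the barrier in electronic energy above the separated molecules at ωB97M-V/def2-TZVP//B3LYP-D3(BJ)/def2-SVP in the gas phase in the series.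

Now the saddle point. The bond orders are of Wiberg's kind, in the IAO basis and the charges are IAO charges, at B3LYP-D3(BJ)/def2-SVP. The transition state is early in all four members. Bond by bond, C6-C2 has made 40% of its change in bond order at the transition state of the bromo member, and C4-C1 has made 31% of its change in bond order. Then C6-C2 has made 35% of its change in bond order at the transition state of the trifluoromethyl member, and C4-C1 has made 35% of its change in bond order. At the transition state of the trifluoromethyl member, C4-C1 and C6-C2 are about equally far along. Then C6-C2 has made 36% of its change in bond order at the transition state of the fluoro member, and C4-C1 has made 31% of its change in bond order. C6-C2 and C4-C1 are about equally far along at the transition state of the fluoro member. Then C6-C2 has made 43% of its change in bond order at the transition state of the methyl member, and C4-C1 has made 31% of its change in bond order.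

Charges now, beginning on the dienophile carbon that bonds to C4. That carbon shows -0.18 e on C1 at the transition state of the bromo member and -0.17 e on C1 at the transition state of the trifluoromethyl member. Beside these stand -0.20 e on C1 at the transition state of the fluoro member and -0.19 e on C1 at the transition state of the methyl member.

Then C4 itself, the atom that carries the varied group. In rising order of the charge on C4 at the transition state: the bromo member, -0.18 e, and the trifluoromethyl member, -0.16 e, about the same; the methyl member, -0.06 e; the fluoro member, 0.20 e.

Does the charge on C4 at the transition state go along with the barrier?

Among the four members, in three of the four pairs that differ in both, the lower barrier in electronic energy above the separated molecules at ωB97M-V/def2-TZVP//B3LYP-D3(BJ)/def2-SVP in the gas phase goes with the more positive charge on C4 at the transition state, in the other one with the more negative; in one further pair the barrier differs though that charge does not.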